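Start with me at the reactant end of the path, where every bond is the bond that is drawn. The step on the board today is `CC(C)/[CH:7]=[S+:1]/[O-:8].C[C:6](C(F)(F)F)=[CH2:9]>>CC(C)[C@@H:7]1[S:1][O:8][C@:6](C)(C(F)(F)F)[CH2:9]1`. The step drawn here, read from left to right, is a 1,3-dipolar cycloaddition of a sulfine (a thiocarbonyl oxide) to an alkene.

Read the left side with me, atom by atom. In the sulfine, C7 carries an isopropyl group and one hydrogen, and a double bond joins it to S1. S1 bears a formal plus charge, and O8, attached to S1, bears a formal minus charge. You can trace a chain of three atoms there: C7, S1, O8. In the alkene, C9 is a methylene end, and C6 carries a methyl group and a trifluoromethyl group.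

Now read the right side. The product holds a five-membered ring, and you can walk round it: C7, S1, O8, C6, C9. The formal charges are gone. Compare the two sides and you find two new bonds, so two bonds form: C7-C9 and O8-C6. C7-S1 drops to a single bond, and C9-C6 drops to a single bond as well.

We need two conventions for what comes next. Unless something else is named, an energy here is an electronic energy at B3LYP-D3(BJ)/def2-SVP in the gas phase, and a barrier is counted from the complex of the two partners. By bond order is meant the Wiberg bond order in the IAO basis, by charge the IAO charge.

What is open for us? Where does the transition state lie, how high does it stand, and do the two new bonds change together or one after the other? And how do C7 and C9, and O8 and C6, stand at our opening stop on the path? 27% into the stretch of the path in which the bonds change, the electronic energy at B3LYP-D3(BJ)/def2-SVP in the gas phase stands at 12.1 kcal/mol above the complex of the two partners; C7-C9 is 2.44 Å long (bond order 0.16), O8-C6 is 2.43 Å long (0.11).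

Where does the transition state lie? The transition state lies at 47% of the stretch of the path in which the bonds change, and judged by how far the bond changes have come, the transition state is early.

How high does it stand? The calculation gives a barrier in electronic energy above the complex of the two partners at B3LYP-D3(BJ)/def2-SVP in the gas phase that comes to 15.1 kcal/mol. The same saddle point carries a barrier in electronic energy above the complex of the two partners at ωB97M-V/def2-TZVP//B3LYP-D3(BJ)/def2-SVP in the gas phase that comes to 22.4 kcal/mol.

Keep your eye on C7-C9 and O8-C6 for our next stop. Here you find that 50% into the stretch of the path in which the bonds change, the electronic energy at B3LYP-D3(BJ)/def2-SVP in the gas phase stands at 14.9 kcal/mol above the complex of the two partners; C7-C9 is 2.13 Å long (bond order 0.46), O8-C6 is 2.20 Å long (0.30). The point at 50% of that stretch is not the path's end: its energy stands 51.5 kcal/mol above the minimum at the product end of the path. The step has a reaction energy in electronic energy between the minima at the two ends of the path at B3LYP-D3(BJ)/def2-SVP in the gas phase that comes to -36.6 kcal/mol.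

Do the two new bonds change together or one after the other? C7-C9 is half changed at 53% of the stretch of the path in which the bonds change, and O8-C6 is half changed at 63% of that stretch.

How many stages are there on this path? The path has a single stage. The def2-SVP basis is too small for the bonds of oxidised sulfur. B3LYP-D3(BJ)/def2-SVP puts this step's reaction energy too low: on the same geometries ωB97M-V/def2-TZVP gives -31.7 kcal/mol.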